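`[CH:1]#[N+:7][O-:3].CC/[CH:5]=[CH:9]/C=O>>CC[C@@H:5]1[CH:1]=[N:7][O:3][C@H:9]1C=O`

`N#C[C:1]#[N+:7][O-:3].CC/[CH:5]=[CH:9]/C=O>>CC[C@@H:5]1[C:1](C#N)=[N:7][O:3][C@H:9]1C=O`

The two reactions shown share their class: either one, taken from left to right as drawn, is a 1,3-dipolar cycloaddition of a nitrile oxide to an alkene.

Both the hydrogen member and the cyano member have the same alkene on the left-hand side, with an ethyl group on C5, an aldehyde group on C9 and a double bond C5-C9. Beside it stands a nitrile oxide, in which C1 is triple-bonded to N7 and N7 is bonded to O3; N7 carries a formal positive charge and O3 a formal negative charge. The right-hand side of each member is one molecule without formal charges, built on a five-membered ring of C1, N7, O3, C9 and C5. This molecule has two bonds that the left-hand side lacks: C1-C5 and O3-C9. No link between two atoms is gone outright: C1-N7 is triple on the left-hand side and double on the right-hand side, and C5-C9 is double on the left-hand side and single on the right-hand side. The one group changed between the members stands on C1, itself an atom whose bonds change: a hydrogen atom in the hydrogen member, a cyano group in the cyano member. On the left-hand side, C1 bears this group and the triple bond to N7; on the right-hand side, C1 bears it as a ring atom, double-bonded to N7 and bonded to C5.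

Gas phase and electronic energy are common to the four reaction energies; reaction energies are ranked with their signs, the more negative being the lower, and not ranked at 1.0 kcal/mol or less apart; the four numbers rest on the structures optimised at B3LYP-D3(BJ)/def2-SVP; either member's reaction energy is a difference between the separate, relaxed molecules of the two sides: right-hand side less left-hand side.

The hydrogen member's reaction energy at B3LYP-D3(BJ)/def2-SVP amounts to -36.8 kcal/mol, the cyano member's to -36.7 kcal/mol; neither is named as the lower, since 0.1 kcal/mol is too close to call.

For the reaction energy at ωB97M-V/def2-TZVP the calculation returns -44.2 kcal/mol for the hydrogen member and -47.8 kcal/mol for the cyano member, so that the cyano member lies 3.6 kcal/mol lower.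

The difference, the cyano member's reaction energy less the hydrogen member's, is what a formal exchange would cost or give: the cyano member's reaction forwards together with the hydrogen member's backwards.

Putting ωB97M-V/def2-TZVP in place of B3LYP-D3(BJ)/def2-SVP shifts the hydrogen member's reaction energy by -7.4 kcal/mol and the cyano member's by -11.1 kcal/mol; with its sign, the difference is +0.1 kcal/mol before and -3.6 kcal/mol after the change, 3.7 kcal/mol apart.

For this class the count runs over 865 pairs, which draw on 961 reactions: signs aside, the median is 7.1 kcal/mol for a reaction energy's shift and 0.5 kcal/mol for a difference's change, and 1.1 kcal/mol bounds the change in eight pairs out of ten; a lower member can be named at B3LYP-D3(BJ)/def2-SVP in 624 pairs: at ωB97M-V/def2-TZVP the same member is lower in 542, the other in none, and the call is too close in 82; this pair was itself counted.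

In the case of one more pair from this class, take the difference at ωB97M-V/def2-TZVP to be its value at B3LYP-D3(BJ)/def2-SVP: within 1.1 kcal/mol of that value eight times out of ten; in 542 of the 624 ranked pairs the lower member stays the same; single reaction energies are shifted at least twice as much, 7.1 kcal/mol against 0.5 kcal/mol in the median; the counts compare one setting with the other and give no verdict on either level.

This pair: a change of 3.7 kcal/mol in the difference, outside the 1.1 kcal/mol that covers eight pairs in ten; and a ranking is possible at ωB97M-V/def2-TZVP (the cyano member lower) but not at B3LYP-D3(BJ)/def2-SVP.

How often such an estimate holds was counted on some computed cases of the class; for further cases it may hold less often.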